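`CC(=O)N(C)[C:3](=[CH2:9])[CH2:8][N:6]=[N+:7]=[N-:2]`

Two bonds are at stake, N2-C9 and N6-C8, in the reaction `CC(=O)N(C)[C:3](=[CH2:9])[CH2:8][N:6]=[N+:7]=[N-:2]>>CC(=O)N(C)[C:3]([CH2:9][N:2]=[N+:7]=[N-:6])=[CH2:8]`. N2-C9 forms, and N6-C8 breaks. On the left, the chain of three nitrogens N6, N7 and N2 is attached through N6 to the methylene carbon C8, and N2 is its free terminal atom. C8 is bonded to C3, and C3 carries the amide nitrogen and, through a double bond, the terminal methylene carbon C9. On the right, the same chain is attached through N2 to C9, and N6 is the free terminal atom. C8-C3 rises to a double bond, and C3-C9 drops to a single bond. The acetyl and methyl groups on the amide nitrogen stand unchanged on both sides.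

As drawn, from left to right, this step is a [3,3]-sigmatropic shift of an allylic azide (Winstein rearrangement). The molecules on the two sides of this step are the same, though atoms have changed places: the step is degenerate.

What is the height of the saddle point between these two structures? From which point is that height counted? And what becomes of the number when the same geometries are taken to other levels?

To fix the terms of the count, the level is ωB97M-V/def2-TZVP//B3LYP-D3(BJ)/def2-SVP in the gas phase, the energies are given in electronic energy and a barrier is counted from the reactant at its lowest located minimum, unless something else is named. The calculation gives a 28.4 kcal/mol barrier above the reactant at its lowest located minimum, in electronic energy at ωB97M-V/def2-TZVP//B3LYP-D3(BJ)/def2-SVP in the gas phase.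

A barrier is the difference between two points, and the choice of the starting point belongs to the number. The minimum at the reactant end of the path is a starting point of its own. For the same saddle point, that count comes to a 28.1 kcal/mol barrier above the minimum at the reactant end of the path, in electronic energy at ωB97M-V/def2-TZVP//B3LYP-D3(BJ)/def2-SVP in the gas phase.

The remaining question concerns the level. The geometries stay as they are, and the energies are taken again on them. The barrier in electronic energy above the reactant at its lowest located minimum in the gas phase, always with the saddle point and the minima on both sides as optimised at B3LYP-D3(BJ)/def2-SVP, comes to 27.3 kcal/mol at B3LYP-D3(BJ)/def2-SVP, 24.4 kcal/mol at B3LYP/6-31G(d), 28.9 kcal/mol at M06-2X/def2-TZVP, 30.2 kcal/mol at ωB97X-D/def2-TZVP and 28.4 kcal/mol at ωB97M-V/def2-TZVP. Three of these values can also be read against the level at which the geometries were optimised. With B3LYP-D3(BJ)/def2-SVP as the reference, B3LYP/6-31G(d)//B3LYP-D3(BJ)/def2-SVP gives a barrier, counted from the reactant at its lowest located minimum, that is 2.9 kcal/mol lower, in electronic energy in the gas phase. In the same way, with B3LYP-D3(BJ)/def2-SVP as the reference, M06-2X/def2-TZVP//B3LYP-D3(BJ)/def2-SVP gives a barrier, counted from the reactant at its lowest located minimum, that is 1.6 kcal/mol higher, in electronic energy in the gas phase. Likewise, with B3LYP-D3(BJ)/def2-SVP as the reference, ωB97X-D/def2-TZVP//B3LYP-D3(BJ)/def2-SVP gives a barrier, counted from the reactant at its lowest located minimum, that is 2.9 kcal/mol higher, in electronic energy in the gas phase.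

What is left is the place to which the step leads. The path ends with a 2.7 kcal/mol reaction energy between the minima at the two ends of the path, in electronic energy at ωB97M-V/def2-TZVP//B3LYP-D3(BJ)/def2-SVP in the gas phase. The same path also shows a 2.5 kcal/mol reaction energy between the minima at the two ends of the path, in electronic energy at B3LYP-D3(BJ)/def2-SVP in the gas phase.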